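`O=[N+]([O-])c1ccc(-[c:6]2[o:9][c:5](=O)[s:2][n:4]2)o1>>O=[C:5]=[O:9].O=[N+]([O-])c1ccc([C:6]#[N+:4][S-:2])o1`

`O=[c:5]1[o:9][c:6](-c2ccc(-c3cc(F)cc(F)c3)o2)[n:4][s:2]1>>O=[C:5]=[O:9].Fc1cc(F)cc(-c2ccc([C:6]#[N+:4][S-:2])o2)c1`

The two reactions drawn here belong to one class: read from left to right, each is a loss of carbon dioxide from a 1,3,4-oxathiazol-2-one to a nitrile sulfide.

Both reactions share one reacting core. In each, the starting molecule holds a five-membered ring of C6, O9, C5, S2 and N4, in which C5 carries an exocyclic carbonyl oxygen and C6 carries a furan ring through a carbon-carbon single bond. Two bonds break in each reaction, C6-O9 and S2-C5, and no bond forms between atoms that were unbonded. Of the ring bonds that stay, C5-O9 rises to a double bond, and C6-N4 is drawn as a triple bond in the product. The ring thus opens into two fragments. One is carbon dioxide, made up of C5, O9 and the carbonyl oxygen. The other is a nitrile sulfide, a chain of C6, N4 and S2 with a formal positive charge on N4 and a formal negative charge on S2, still attached to the furan ring at C6. The group that differs stands on the other furan carbon flanking the furan oxygen. This site is neither a reacting atom nor next to one: the furan ring lies between it and C6. In the nitro member the group is a nitro group bonded directly to the furan. In the 3,5-difluorophenyl member it is a phenyl ring bearing two fluorine atoms, each meta to the furan link.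

Every barrier below is computed at B3LYP-D3(BJ)/def2-SVP in the gas phase; gaps of 1.0 kcal/mol or less are left uncalled; either member's barrier starts from the reactant at its lowest located minimum; no structure is optimised anew for the other kind of energy: geometries and harmonic frequencies are those of B3LYP-D3(BJ)/def2-SVP; for the free energies every molecule counts as an ideal gas at 1 atm and 298.15 K.

The nitro member comes to a barrier of 36.3 kcal/mol in electronic energy, the 3,5-difluorophenyl member to one of 35.4 kcal/mol, a gap of 0.9 kcal/mol: too close to call.

The nitro member's barrier stands at 33.0 kcal/mol and the 3,5-difluorophenyl member's at 31.4 kcal/mol in free energy; the 3,5-difluorophenyl member's is the lower by 1.6 kcal/mol.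

Going from electronic energy to free energy, the barrier of the nitro member moves by -3.3 kcal/mol, that of the 3,5-difluorophenyl member by -4.0 kcal/mol; the 3,5-difluorophenyl member's barrier less the nitro member's makes a gap of -0.9 kcal/mol before the change and of -1.6 kcal/mol after, a move of 0.7 kcal/mol.

Across 189 counted pairs of 157 reactions in this class, a gap moves by 0.2 kcal/mol in the median where a barrier moves by 3.3 kcal/mol (sizes alone), and by 0.5 kcal/mol or less in eight pairs of ten; the order that is called in electronic energy, in 73 pairs, stands in free energy in 64, is turned round in none and is too close to call in 9; this pair is among those counted.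

If a further pair of this class is in question, the gap in free energy is estimated as the gap in electronic energy, plus or minus 0.5 kcal/mol in eight cases of ten; a barrier by itself moves by 3.3 kcal/mol in the median, at least twice as far as a gap (0.2 kcal/mol); the 0.5 kcal/mol comes from the spread of the gaps' moves and says nothing of the error of the harmonic treatment.

Here the gap moves by 0.7 kcal/mol, which is beyond the allowance of 0.5 kcal/mol; in electronic energy the two are too close to call; in free energy the 3,5-difluorophenyl member has the lower barrier.

How often such an estimate holds was counted on some computed cases of the class; for further cases it may hold less often.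

Outside that comparison, on the same geometries, the more reliable ωB97M-V/def2-TZVP gives electronic barriers of 45.5 kcal/mol for the nitro member and 43.9 kcal/mol for the 3,5-difluorophenyl member.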